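`C[CH:8](C)[CH2:7][NH:6][CH:5](N)[OH:3]`

The forecaster reasoned that the hydroxyl hydrogen H3 would travel to C8 through a cyclic arrangement of the reacting atoms. It reasoned that the electrons would shift along the chain in the same motion.

What do the drawn structures demand? The reactant `C[CH:8](C)[CH2:7][NH:6][CH:5](N)[OH:3]` carries a hydroxyl group and an amino group on C5. The chain runs on from C5 through N6 and C7 to C8, and C8 bears two methyl groups. The products are `N[CH:5]=[O:3]`, `C[CH2:8]C` and `[CH2:7]=[NH:6]`. O3-H3 breaks, C5-N6 breaks and C8-C7 breaks, while C8-H3 forms. C5-O3 rises to a double bond, and C7-N6 rises to a double bond as well. The reacting atoms close a ring of six atoms at the transition state.

How high would the barrier be? The forecaster judged the cleavage of the carbon-carbon bond in a neutral open chain to be the costly part. It reasoned that the amino and hydroxyl groups on C5 would weaken the neighbouring carbon-nitrogen bond somewhat. To the forecaster, C8 should accept the hydrogen reasonably well, but it expected no stabilisation of charge there. The forecaster concluded that a neutral fragmentation of this sort would demand a high barrier.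

Where would the transition state lie? The forecaster reasoned that the carbon-carbon bond would have to stretch substantially before the hydrogen had crossed over. It expected a saddle point past the midpoint. The hydrogen should then sit closer to the oxygen than to the carbon, and the forecaster pictured the bond to oxygen as already clearly stretched.

Now to the optimised geometry, starting with the hydrogen in flight. On the carbon side the saddle point has a C8-H3 distance of 1.30 Å at the transition state, against a C8-H3 distance of 1.10 Å at the product end of the path. The blind forecast of 1.42 Å for C8-H3 at the transition state was 0.12 Å too long, which counts as a hit.

What of the oxygen side? The bond begins with an O3-H3 distance of 0.97 Å at the reactant end of the path, and the saddle point shows an O3-H3 distance of 1.36 Å at the transition state. On this length, the forecast of 1.28 Å for O3-H3 was 0.08 Å too short, which counts as a hit. The guess that the hydrogen would sit closer to the oxygen does not hold, however: at the saddle point it is slightly closer to the carbon.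

The two bonds of the skeleton come next. The carbon-carbon bond goes from a C8-C7 distance of 1.55 Å at the reactant end of the path to a C8-C7 distance of 2.31 Å at the transition state. For the carbon-nitrogen bond the calculation finds a C5-N6 distance of 1.43 Å at the reactant end of the path and a C5-N6 distance of 1.58 Å at the transition state.

How far has each bond come? A word on the measures: the charges are IAO charges and the bond orders are of Wiberg's kind, in the IAO basis, at B3LYP-D3(BJ)/def2-SVP. By these measures, C8-C7 has covered 71% of the way to its product bond order at the transition state, and C5-N6 has covered 26% of the way to its product bond order. For the hydrogen, O3-H3 has covered 62% of the way to its product bond order, and C8-H3 has covered 52% of the way to its product bond order. As for the sequence, along the path C5-N6 lags behind C8-C7, and along the path O3-H3 and C8-H3 change together. The two bonds that tighten show a bond order of 1.19 for C5-O3 at the transition state and a bond order of 1.52 for C7-N6.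

Which atoms change their charge on the way? C8 goes from a charge of -0.09 e on C8 at the reactant end of the path to a charge of -0.26 e on C8 at the transition state. H3 carries a charge of 0.32 e on H3 at the reactant end of the path and then a charge of 0.24 e on H3 at the transition state.

Over the whole set, the four forming and breaking bonds have made 53% of their change in bond order on average. As to the place of the saddle point on the path, the blind forecast that the transition state would be late does not hold: the saddle point is central.

The energy remains. The convention: what follows is electronic energy at ωB97M-V/def2-TZVP on geometries from B3LYP-D3(BJ)/def2-SVP in the gas phase wherever nothing else is named, with each barrier counted from the minimum at the reactant end of the path. The fragmentation has a reaction energy in electronic energy between the minima at the two ends of the path at ωB97M-V/def2-TZVP//B3LYP-D3(BJ)/def2-SVP in the gas phase that comes to 10.1 kcal/mol. The climb to the saddle point is a barrier in electronic energy above the minimum at the reactant end of the path at ωB97M-V/def2-TZVP//B3LYP-D3(BJ)/def2-SVP in the gas phase that comes to 70.7 kcal/mol. Against that value, the blind forecast of 52.0 kcal/mol for the barrier in electronic energy above the minimum at the reactant end of the path at ωB97M-V/def2-TZVP//B3LYP-D3(BJ)/def2-SVP in the gas phase was 18.7 kcal/mol too low.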